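What a forecaster could see in this case was limited to structures and to a list of changing bonds; no energy, length or charge from the calculation was available to it. The reaction as drawn is `C=C[CH:1]([N:9]=[C:5]=O)[C:2](C)=O>>C=C/[CH:1]=[N:9]\[C:5](=O)[C:2](C)=O`. In the reactant, C1 carries three groups besides its hydrogen: the vinyl group, the isocyanate nitrogen N9 and the acetyl carbon C2. N9 is joined to C5, the central carbon of the isocyanate group. In the product, C2 stands on C5, and N9 links C5 to C1 as an imine nitrogen. Read off the drawing, the acetyl group moves from C1 to C5: C5-C2 forms and C2-C1 breaks, C1-N9 rises to a double bond, and C5-N9 drops to a single bond. At the transition state the atoms C1, N9, C5 and C2 make up a ring of four atoms.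

The forecaster reasoned that carrying an acyl carbon around such a ring should cost energy, since the migrating carbon must bridge two centres at long distances. It reasoned that the acetyl carbonyl would offset part of this cost, with C2 accepting electron density from N9 as C2-C1 stretched. The forecaster judged the barrier from the balance of these two influences. Both partial bonds should be long at the transition state. The forecaster expected C2-C1 to be a bit longer than C5-C2, since attack on a carbonyl was thought to progress before full cleavage. The forecaster concluded that two distances so nearly balanced would make the transition state central.

The calculation can now be taken up question by question: energy, then distances, then the progress of the bonds. For the energies, what follows is electronic energy at ωB97M-V/def2-TZVP on geometries from B3LYP-D3(BJ)/def2-SVP in the gas phase wherever nothing else is named, with each barrier counted from the minimum at the reactant end of the path. The step as a whole comes with a 16.6 kcal/mol reaction energy in electronic energy between the minima at the two ends of the path at ωB97M-V/def2-TZVP//B3LYP-D3(BJ)/def2-SVP in the gas phase. For the height of the saddle point, keeping the structures of the saddle point and of the minima on both sides as B3LYP-D3(BJ)/def2-SVP gave them, the barrier in electronic energy above the minimum at the reactant end of the path in the gas phase is 73.0 kcal/mol at B3LYP-D3(BJ)/def2-SVP, 79.0 kcal/mol at M06-2X/def2-TZVP and 80.7 kcal/mol at ωB97M-V/def2-TZVP. The blind forecast of 36.0 kcal/mol for the barrier in electronic energy above the minimum at the reactant end of the path at ωB97M-V/def2-TZVP//B3LYP-D3(BJ)/def2-SVP in the gas phase lies 44.7 kcal/mol under the calculated value.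

The saddle point has a single imaginary frequency of 921i cm-1, and the path runs in one stage. The motion across it divides between the two bonds: C5-C2 makes up 53% of the stretching of the two forming and breaking bonds in the imaginary mode, and C2-C1 makes up 47% of the stretching of the two forming and breaking bonds in the imaginary mode.

The distances come next. The optimised structures show C2-C1 measuring 1.55 Å at the reactant end of the path and C2-C1 measuring 2.21 Å at the transition state. The forecast of 2.10 Å for C2-C1 is 0.11 Å shorter than the calculated value and counts as a hit. Set beside C5-C2 measuring 1.55 Å at the product end of the path, the forming bond appears as C5-C2 measuring 2.09 Å at the transition state. The forecast of 2.05 Å for C5-C2 is 0.04 Å shorter than the calculated value and counts as a hit.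

On how far the bonds have changed, by bond order is meant the Wiberg bond order in the IAO basis, by charge the IAO charge, at B3LYP-D3(BJ)/def2-SVP. The saddle point has a bond order of 0.25 for C5-C2 at the transition state and a bond order of 0.29 for C2-C1. The two bonds to N9 show a bond order of 1.19 for C1-N9 and a bond order of 1.64 for C5-N9. The carbon giving up the acetyl group passes from a charge of -0.04 e on C1 at the reactant end of the path to a charge of -0.14 e on C1 at the transition state. The receiving carbon passes from a charge of 0.50 e on C5 at the reactant end of the path to a charge of 0.37 e on C5 at the transition state. The migrating carbon passes from a charge of 0.40 e on C2 at the reactant end of the path to a charge of 0.39 e on C2 at the transition state.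

C5-C2 has covered 28% of the way to its product bond order, and C2-C1 has covered 70% of the way to its product bond order. At the transition state, C2-C1 is further along than C5-C2. Over the pair, the two forming and breaking bonds have made 49% of their change in bond order on average at the transition state. The blind forecast that the transition state would be central holds: the saddle point is central.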